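How high is the barrier for this step, and what becomes of that number at another level of theory?

Let us begin with the drawing, because the structures tell us where to look: `C[N+:5](C)([O-:2])[CH2:1][C:8]#[C:3]c1cccnc1>>C[N:5](C)[O:2][C:3](c1cccnc1)=[C:8]=[CH2:1]`. On the left, N5 carries a formal positive charge and four substituents: two methyl groups, O2 with its formal negative charge, and the methylene carbon C1. C1 is joined to C8, C8 is tied to C3 by a triple bond, and C3 bears a pyridine ring. On the right, O2 stands on C3 and keeps N5 as its neighbour, and N5 is now a neutral nitrogen with its two methyl groups. C1 has become a methylene end at the far side of a chain of two double bonds, C1 to C8 and C8 to C3, and the pyridine ring is still on C3.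

Reading the two sides against each other, you can see that the C3-O2 bond forms and the C1-N5 bond breaks. C8-C1 rises to a double bond, and C3-C8 is drawn triple on the left and double on the right.

As drawn, from left to right, this step is a [2,3] shift of propargylamine N-oxides to O-allenyl hydroxylamines.

Now for your question. How high is the saddle point between these two structures? How much energy separates the two ends of the step? And what answers do other levels give?

The saddle point and the minima on both sides were optimised at B3LYP-D3(BJ)/def2-SVP, and every other level here is a single point on those geometries. Unless something else is named, an energy here is an electronic energy at B3LYP-D3(BJ)/def2-SVP in the gas phase and a barrier is counted from the reactant at its lowest located minimum.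

Start with the level of the geometry. The calculation gives a barrier of 12.0 kcal/mol in electronic energy above the reactant at its lowest located minimum at B3LYP-D3(BJ)/def2-SVP in the gas phase. For the two ends of the step, it gives a -19.5 kcal/mol reaction energy in electronic energy between the reactant and the product, each at its lowest located minimum at B3LYP-D3(BJ)/def2-SVP in the gas phase.

Take M06-2X/def2-TZVP next, with the barrier as your first concern. The single points yield a barrier of 24.4 kcal/mol in electronic energy above the reactant at its lowest located minimum at M06-2X/def2-TZVP//B3LYP-D3(BJ)/def2-SVP in the gas phase. Set that beside the number we started from: going from B3LYP-D3(BJ)/def2-SVP to M06-2X/def2-TZVP//B3LYP-D3(BJ)/def2-SVP, in electronic energy in the gas phase, raises the barrier, counted from the reactant at its lowest located minimum, by 12.4 kcal/mol. The two ends of the step are separated by a -11.1 kcal/mol reaction energy in electronic energy between the reactant and the product, each at its lowest located minimum at M06-2X/def2-TZVP//B3LYP-D3(BJ)/def2-SVP in the gas phase.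

The remaining level is ωB97M-V/def2-TZVP, and we ask it the same questions. Its single points yield a barrier of 21.8 kcal/mol in electronic energy above the reactant at its lowest located minimum at ωB97M-V/def2-TZVP//B3LYP-D3(BJ)/def2-SVP in the gas phase. For the two ends of the step, the result is a -13.4 kcal/mol reaction energy in electronic energy between the reactant and the product, each at its lowest located minimum at ωB97M-V/def2-TZVP//B3LYP-D3(BJ)/def2-SVP in the gas phase. Finally, set this barrier beside the one from the level of the geometry: going from B3LYP-D3(BJ)/def2-SVP to ωB97M-V/def2-TZVP//B3LYP-D3(BJ)/def2-SVP, in electronic energy in the gas phase, raises the barrier, counted from the reactant at its lowest located minimum, by 9.8 kcal/mol.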